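The reactant `C[C:6]1(C)[O:7][CH:4]=[C:8]1c1cccc(F)c1` contains a four-membered ring. O7 links C6, which carries two methyl groups, to C4, which carries one hydrogen. C4 is double-bonded to C8, and C8 carries a phenyl ring with fluorine in the meta position and is bonded to C6. The drawn product is `C[C:6](C)=[C:8](c1cccc(F)c1)[CH:4]=[O:7]`. Reading from left to right, O7-C6 breaks, C4-C8 drops to a single bond, O7-C4 rises to a double bond and C8-C6 rises to a double bond. The step drawn here, read from left to right, is a four-electron ring opening of a 2H-oxete.

How high is the barrier of this opening? From which point is it counted, how far does its value move from one level of theory to the next, and what does a continuum medium do to it? One saddle point stands behind all of these questions. An energy has to be defined before it can be quoted. Unless something else is named, an energy here is an electronic energy at ωB97M-V/def2-TZVP on geometries from B3LYP-D3(BJ)/def2-SVP in the gas phase and a barrier is counted from the reactant at its lowest located minimum. The calculation assigns the step a barrier that comes to 28.0 kcal/mol in electronic energy above the reactant at its lowest located minimum at ωB97M-V/def2-TZVP//B3LYP-D3(BJ)/def2-SVP in the gas phase.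

A barrier is a difference, and its value depends on the point from which it starts. The minimum at the reactant end of the path is a starting point of its own. Counted from there, the step shows a barrier that comes to 28.0 kcal/mol in electronic energy above the minimum at the reactant end of the path at ωB97M-V/def2-TZVP//B3LYP-D3(BJ)/def2-SVP in the gas phase.

The next choice is the level of theory applied to one fixed set of structures. On the geometries optimised at B3LYP-D3(BJ)/def2-SVP, the saddle point's and those of the minima on both sides, the barrier in electronic energy above the reactant at its lowest located minimum in the gas phase comes to 24.3 kcal/mol at B3LYP-D3(BJ)/def2-SVP, 24.7 kcal/mol at B3LYP/6-31G(d), 30.2 kcal/mol at M06-2X/6-311+G(d,p), 27.7 kcal/mol at ωB97X-D/6-311+G(d,p) and 28.0 kcal/mol at ωB97M-V/def2-TZVP. Three shifts are measured from the level of the geometries themselves. Taking the levels in turn, set against B3LYP-D3(BJ)/def2-SVP, B3LYP/6-31G(d)//B3LYP-D3(BJ)/def2-SVP moves the barrier, counted from the reactant at its lowest located minimum, by 0.4 kcal/mol: the two values count as about the same; both barriers are in electronic energy in the gas phase. In the second comparison, set against B3LYP-D3(BJ)/def2-SVP, M06-2X/6-311+G(d,p)//B3LYP-D3(BJ)/def2-SVP raises the barrier, counted from the reactant at its lowest located minimum, by 5.9 kcal/mol; both barriers are in electronic energy in the gas phase. In the third comparison, set against B3LYP-D3(BJ)/def2-SVP, ωB97X-D/6-311+G(d,p)//B3LYP-D3(BJ)/def2-SVP raises the barrier, counted from the reactant at its lowest located minimum, by 3.4 kcal/mol; both barriers are in electronic energy in the gas phase.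

Three continuum settings come last, each applied at the level of the geometries. In the first, at B3LYP-D3(BJ)/def2-SVP, in electronic energy, a conductor-like polarizable continuum model of acetonitrile in place of the gas phase lowers the barrier, counted from the reactant at its lowest located minimum, by 2.1 kcal/mol. In the second, at B3LYP-D3(BJ)/def2-SVP, in electronic energy, the SMD (solvation model based on density) continuum model of acetonitrile in place of the gas phase lowers the barrier, counted from the reactant at its lowest located minimum, by 2.0 kcal/mol. In the third, at B3LYP-D3(BJ)/def2-SVP, in electronic energy, a conductor-like polarizable continuum model of toluene in place of the gas phase lowers the barrier, counted from the reactant at its lowest located minimum, by 1.1 kcal/mol.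

What remains is where the step leads. The four-membered ring is gone in the product, O7 ends as the oxygen of an aldehyde group on C4, and C6 keeps its two methyl groups. The step has a reaction energy of -18.8 kcal/mol in electronic energy between the minima at the two ends of the path at B3LYP-D3(BJ)/def2-SVP in the gas phase. The ring opening shows a reaction energy of -16.4 kcal/mol in electronic energy between the minima at the two ends of the path at ωB97M-V/def2-TZVP//B3LYP-D3(BJ)/def2-SVP in the gas phase.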